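`CCC[C@H:7]1[CH2:8][C:5](=O)[O:6]1>>CCC[CH:7]=[O:6].O=[C:5]=[CH2:8]`

`COC(=O)[C@H:7]1[CH2:8][C:5](=O)[O:6]1>>COC(=O)[CH:7]=[O:6].O=[C:5]=[CH2:8]`

Each of the two reactions drawn here, read from left to right, is a [2+2] cycloreversion of a beta-lactone to a ketene and a carbonyl compound.

What stays the same in the propyl member and the methoxycarbonyl member is the core: a beta-lactone, a four-membered ring of three carbons and one oxygen. Around that ring the atoms run C7, C8, C5, O6; C8 is a methylene carbon, C5 is the carbonyl carbon with its oxygen outside the ring, and C7 is a stereocentre carrying one hydrogen. The bonds C8-C7 and O6-C5 break in both reactions, C8-C5 rises to a double bond, and C7-O6 rises to a double bond. The one group that is changed stands directly on C7, an atom of the breaking C8-C7 bond: a propyl chain in the propyl member, and in the methoxycarbonyl member a methoxycarbonyl group joined to C7 through its carbonyl carbon. C5 and C8 become ketene in both reactions. C7 and O6 become the carbonyl compound, butanal in the propyl member and methyl glyoxylate in the methoxycarbonyl member.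

The numbers compared are electronic energies in the gas phase; a barrier means, for both members, the height above the reactant at its lowest located minimum; which barrier is the lower is said only for gaps over 1.0 kcal/mol; one set of geometries, from B3LYP-D3(BJ)/def2-SVP, serves both levels.

The propyl member comes to a barrier of 57.5 kcal/mol at M06-2X/def2-TZVP, the methoxycarbonyl member to one of 59.0 kcal/mol: the propyl member has the lower one, by 1.5 kcal/mol.

At ωB97M-V/def2-TZVP, the propyl member has a barrier of 57.8 kcal/mol and the methoxycarbonyl member one of 58.8 kcal/mol: the two lie 1.0 kcal/mol apart, too close to call.

The change from M06-2X/def2-TZVP to ωB97M-V/def2-TZVP moves the propyl member's barrier by +0.3 kcal/mol and the methoxycarbonyl member's by -0.2 kcal/mol; the gap, the methoxycarbonyl member's barrier less the propyl member's, goes from +1.5 kcal/mol to +1.0 kcal/mol: a move of 0.5 kcal/mol.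

Across 170 counted pairs of 138 reactions in this class, the sizes of the moves have these medians: 0.6 kcal/mol for a barrier, 0.5 kcal/mol for a gap; for eight of ten gaps the move is 0.9 kcal/mol or less; among the 134 pairs with a called gap at M06-2X/def2-TZVP the order is the same at ωB97M-V/def2-TZVP for 115, the other way round for none and too close to call for 19; the count holds this pair too.

As for a further pair of this class, take the gap at M06-2X/def2-TZVP as the estimate of the gap at ωB97M-V/def2-TZVP, usually to within 0.9 kcal/mol; against a gap's 0.5 kcal/mol, a barrier's own median move is 0.6 kcal/mol: more, but not twice as much; none of these numbers says how accurate either level is.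

This pair's own move of the gap, 0.5 kcal/mol, lies within the 0.9 kcal/mol of eight in ten; the propyl member has the lower barrier at M06-2X/def2-TZVP; at ωB97M-V/def2-TZVP the two are too close to call.

How often such an estimate holds was counted on some computed cases of the class; for further cases it may hold less often.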